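`O[C:7](O)=[CH:1]C/[N:9]=[CH:8]/[CH3:5]`

A: Six atoms make up the ring at the saddle point, C7, C1, N9, C8, C5 and H5, and every bond change of this step lies on it: `O[C:7](O)=[CH:1]C/[N:9]=[CH:8]/[CH3:5]>>O[CH:7](O)[CH:1]1C[N:9]1[CH:8]=[CH2:5]`.

B: Read the two ends for me. What is joined to what in the reactant?

A: C7 carries two hydroxyl groups and a double bond to C1. C1 is tied through a methylene carbon to N9, N9 is doubly bonded to C8, and C8 carries the methyl carbon C5, which holds H5.

B: And in the product?

A: The former H5 sits on C7, and C1 is bonded to N9. C1, N9 and the methylene carbon form a three-membered ring as drawn. N9 carries C8, and C8 is doubly bonded to C5.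

B: Then list the changes, bond by bond.

A: C7-H5 forms and C5-H5 breaks. C1-N9 is a new bond. C5-C8 rises to a double bond. C8-N9 drops to a single bond, and C7-C1 drops to a single bond.

B: Two bonds form, one breaks, and three change their order. Where were the structures found? And how far does the barrier differ from level to level?

A: The saddle point and the minima on both sides were optimised at B3LYP-D3(BJ)/def2-SVP in the gas phase. Every other level here is a single point on those geometries. Unless something else is named, an energy here is an electronic energy at B3LYP-D3(BJ)/def2-SVP in the gas phase, and a barrier is counted from the minimum at the reactant end of the path.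

B: What does the first of the other levels do to the barrier?

A: Set against B3LYP-D3(BJ)/def2-SVP, B3LYP/def2-SVP//B3LYP-D3(BJ)/def2-SVP raises the barrier, counted from the minimum at the reactant end of the path, by 2.4 kcal/mol, both in electronic energy in the gas phase.

B: And the second?

A: Set against B3LYP-D3(BJ)/def2-SVP, ωB97M-V/def2-TZVP//B3LYP-D3(BJ)/def2-SVP raises the barrier, counted from the minimum at the reactant end of the path, by 3.9 kcal/mol, both in electronic energy in the gas phase.

B: Those are the shifts. How high are the barriers themselves?

A: Keeping the structures of the saddle point and of the minima on both sides as B3LYP-D3(BJ)/def2-SVP gave them, the barrier in electronic energy above the minimum at the reactant end of the path in the gas phase is 60.6 kcal/mol at B3LYP-D3(BJ)/def2-SVP, 63.0 kcal/mol at B3LYP/def2-SVP and 64.4 kcal/mol at ωB97M-V/def2-TZVP.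

B: What about the two ends of the path? What separates the reactant from the product?

A: The step carries a reaction energy of 18.8 kcal/mol in electronic energy between the minima at the two ends of the path at B3LYP-D3(BJ)/def2-SVP in the gas phase. Next comes a reaction energy of 20.0 kcal/mol in electronic energy between the minima at the two ends of the path at B3LYP/def2-SVP//B3LYP-D3(BJ)/def2-SVP in the gas phase. The third entry is a reaction energy of 17.8 kcal/mol in electronic energy between the minima at the two ends of the path at ωB97M-V/def2-TZVP//B3LYP-D3(BJ)/def2-SVP in the gas phase.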